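In `COC[NH2+:1][BH3-:5].C/[CH:2]=[N:6]/C>>COC[NH:1][BH2:5].C[CH2:2][NH:6]C`, N1 of the left-hand molecule carries a methoxymethyl group, H1 and the boron B5, and B5 carries H5 and two further hydrogens. As drawn, N1 has a formal positive charge and B5 a formal negative one. In the imine on the same side, C2 carries a methyl group and one hydrogen, N6 carries a methyl group, and C2 and N6 share a double bond. As drawn, from left to right, this step is a transfer of two hydrogens from an amine borane to an imine. Two bonds break, H1-N1 and B5-H5, and two form, H1-N6 and H5-C2; C2-N6 drops to a single bond. New in the products: C2 bears the former H5 and N6 bears the former H1, and N1 and B5 carry no formal charge, with one hydrogen on N1 and two on B5. One level throughout, B3LYP-D3(BJ)/def2-SVP, gas phase, geometries and harmonic frequencies included; in this class two molecules meet at the saddle point; each barrier is taken from the separated molecules. Vibrations keep half a quantum each even at absolute zero: the zero-point energy; its change on the way to the saddle point goes into the barrier. A correction of -1.5 kcal/mol leads from this step's barrier of 6.6 kcal/mol in electronic energy to 5.1 kcal/mol with zero-point energy. The class is counted over 78 steps: their median correction is -1.3 kcal/mol, and four in five of them fall between -1.9 kcal/mol and -0.8 kcal/mol; the step told here lies inside that range. The rule to carry over: electronic barrier less 1.3 kcal/mol gives the barrier with zero-point energy, within 0.6 kcal/mol for at least four in five counted steps. For this step the median correction gives 5.3 kcal/mol, the computed barrier 5.1 kcal/mol: a gap of 0.2 kcal/mol, inside the margin. With the geometries unchanged, a better level, ωB97M-V/def2-TZVP, gives this step an electronic barrier of 14.2 kcal/mol.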